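`Fc1ccc([N:1]=[N+:6]=[N-:9])cc1.C[C:8]#[CH:2]>>C[c:8]1[n:1](-c2ccc(F)cc2)[n:6][n:9][cH:2]1`

`Fc1ccc([N:1]=[N+:6]=[N-:9])cc1.CS[C:8]#[CH:2]>>CS[c:8]1[n:1](-c2ccc(F)cc2)[n:6][n:9][cH:2]1`

The pair shown is made of two reactions of a single class: each time, from left to right as drawn, a 1,3-dipolar cycloaddition of an azide to an alkyne.

Both reactions have the same azide on the left-hand side, `[N-:9]=[N+:6]=[N:1]c1ccc(F)cc1`, with the nitrogen chain N1, N6, N9 attached to the fluorophenyl ring through N1. Its partner is a terminal alkyne with a triple bond between C8 and C2, and C2 carries hydrogen: `[CH:2]#[C:8]C` in the methyl member, `[CH:2]#[C:8]SC` in the methylthio member. The right-hand side of each reaction is one molecule, `C[c:8]1[cH:2][n:9][n:6][n:1]1-c1ccc(F)cc1` in the methyl member and `CS[c:8]1[cH:2][n:9][n:6][n:1]1-c1ccc(F)cc1` in the methylthio member, with a triazole ring of five atoms running C8, N1, N6, N9, C2. The right-hand side has two bonds that the left-hand side has not, N1-C8 and N9-C2, and these close the ring. Gone are the carbon-carbon triple bond and the open azide chain with its formal charges on N6 and N9; the right-hand side is drawn with no formal charge. No pair of atoms bonded on the left-hand side is parted on the right-hand side. The one changed group is a methyl group in the methyl member and a methylthio group, bound through sulfur, in the methylthio member. On the left-hand side it sits on C8, an atom of the triple bond; on the right-hand side it sits on C8 as a ring carbon bonded to N1 and C2, directly on an atom whose bonds change.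

A difference of 1.0 kcal/mol or less is too close to call; above that, the lower reaction energy is the more negative or less positive one; the structures of reactants and products were optimised once, at B3LYP-D3(BJ)/def2-SVP, and both levels use them; both reaction energies are defined alike: the difference between the separate, relaxed molecules of the two sides, with the left-hand side subtracted; the four reaction energies are electronic energies, computed for the gas phase. For the reaction energy at B3LYP-D3(BJ)/def2-SVP the calculation returns -69.7 kcal/mol for the methyl member and -70.8 kcal/mol for the methylthio member; the methylthio member's reaction energy is the lower of the two, by 1.1 kcal/mol. At ωB97M-V/def2-TZVP the reaction energy of the methyl member is -70.7 kcal/mol and that of the methylthio member -71.2 kcal/mol; with a difference of 0.5 kcal/mol no lower member is named. The difference, the methylthio member's reaction energy less the methyl member's, is what a formal exchange would cost or give: the methylthio member's reaction forwards together with the methyl member's backwards. Putting ωB97M-V/def2-TZVP in place of B3LYP-D3(BJ)/def2-SVP shifts the methyl member's reaction energy by -1.0 kcal/mol and the methylthio member's by -0.4 kcal/mol; the difference between the two changes by 0.6 kcal/mol, from -1.1 kcal/mol to -0.5 kcal/mol. For this class the count runs over 697 pairs, which draw on 504 reactions: by size, reaction energies shift by 0.6 kcal/mol in the median and differences change by 0.4 kcal/mol; eight in ten differences change by no more than 0.8 kcal/mol; ranking is possible at B3LYP-D3(BJ)/def2-SVP for 438 pairs: at ωB97M-V/def2-TZVP the ranking comes out the same in 398, opposite in none, too close to call in 40; this pair is one of the pairs counted for the class. In the case of one more pair from this class, estimate the difference at ωB97M-V/def2-TZVP by the one at B3LYP-D3(BJ)/def2-SVP; eight times out of ten the two lie within 0.8 kcal/mol; the lower member stays the lower in 398 of 438 pairs that can be ranked; a difference changes by 0.4 kcal/mol in the median, a reaction energy on its own shifts by 0.6 kcal/mol: more, though not twice as much; what is measured is the change of level, not the error of either level. For this pair the rule is off by 0.6 kcal/mol, a miss within the 0.8 kcal/mol that covers eight pairs in ten; and a ranking is possible at B3LYP-D3(BJ)/def2-SVP (the methylthio member lower) but not at ωB97M-V/def2-TZVP.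

How often such an estimate holds was counted on some computed cases of the class; for further cases it may hold less often.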